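`C=CC[N:6]=[N+:9]=[N-:7].C/[CH:5]=[CH:2]\OC(F)(F)F`

If I swap the trifluoromethoxy group on C2 for a nitro group, what happens to the barrier of this azide cycloaddition?

Let us take it slowly and begin with the drawings. The trifluoromethoxy member is `C=CC[N:6]=[N+:9]=[N-:7].C/[CH:5]=[CH:2]\OC(F)(F)F>>C=CC[N:6]1[N:9]=[N:7][C@H:5](C)[C@@H:2]1OC(F)(F)F`, and the nitro member is `C=CC[N:6]=[N+:9]=[N-:7].C/[CH:5]=[CH:2]\[N+](=O)[O-]>>C=CC[N:6]1[N:9]=[N:7][C@@H:5](C)[C@H:2]1[N+](=O)[O-]`. Both start from the same azide, `C=CC[N:6]=[N+:9]=[N-:7]`, whose end nitrogens are N6, which carries the allyl chain, and N7. Its partner is an alkene with the two carbons C2 and C5. C5 carries a methyl group in both members. C2 carries the group that varies, bound through oxygen in one member and through nitrogen in the other. The drawn bonds that form are N6-C2 and N7-C5, and they close a five-membered ring of N6, N9, N7, C5 and C2. So the change sits directly on an atom that gains a bond.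

Now look at what a forecaster expected from these structures alone. The forecaster reasoned that the nitro group would pull electron density out of the double bond and sharply lower its empty orbital. It reasoned that the nitro member would have a well stabilized transition state. The forecaster argued that the trifluoromethyl part would drain the oxygen lone pair, and that this alkene would react sluggishly, much like an unactivated one. The forecaster concluded that the nitro member would have the lower barrier, and it guessed a definite size for the gap.

What follows is electronic energy at ωB97M-V/def2-TZVP on geometries from B3LYP-D3(BJ)/def2-SVP in the gas phase, with each barrier counted from the separated molecules, wherever nothing else is named. On the order of the two members, the blind forecast that the nitro member would have the lower barrier holds: the barrier in electronic energy above the separated molecules at ωB97M-V/def2-TZVP//B3LYP-D3(BJ)/def2-SVP in the gas phase for the trifluoromethoxy member, 20.9 kcal/mol, is higher than that for the nitro member, 19.5 kcal/mol. The blind forecast of 4.0 kcal/mol for the gap by which the nitro member would lie below the other, both barriers taken in electronic energy above the separated molecules at ωB97M-V/def2-TZVP//B3LYP-D3(BJ)/def2-SVP in the gas phase, came out 2.6 kcal/mol too large. Read from one member to the other, the barrier in electronic energy above the separated molecules at ωB97M-V/def2-TZVP//B3LYP-D3(BJ)/def2-SVP in the gas phase of the nitro member lies 1.4 kcal/mol below that of the trifluoromethoxy member. Both saddle points also have a second energy, and the barrier in electronic energy above the separated molecules at B3LYP-D3(BJ)/def2-SVP in the gas phase for the trifluoromethoxy member, 13.7 kcal/mol, is higher than that for the nitro member, 12.0 kcal/mol.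

Now look inside the two transition states, one new bond at a time. The varied group stands on C2. The bond to ask about next is N6-C2. N6-C2 at the transition state of the trifluoromethoxy member, 2.18 Å, is longer than that bond at the transition state of the nitro member, 2.10 Å. The partner bond at the methyl end is N7-C5, and N7-C5 at the transition state of the trifluoromethoxy member, 2.09 Å, is longer than that bond at the transition state of the nitro member, 2.04 Å. Each member can also be read on its own, with its two new bonds set side by side: N6-C2 at the transition state of the trifluoromethoxy member, 2.18 Å, is longer than N7-C5, 2.09 Å, and N6-C2 at the transition state of the nitro member, 2.10 Å, is longer than N7-C5, 2.04 Å.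

Lengths are one measure, and bond orders are another. Bond orders are Wiberg bond orders in the IAO basis, at B3LYP-D3(BJ)/def2-SVP. Counted that way, the two members are about the same in the share of its change in bond order that N6-C2 has made and the share of its change in bond order that N7-C5 has made, all at the transition state. As for the place of the saddle point on the path, the transition state is early in both members. The step ends at the ring drawn above, and the reaction energy in electronic energy between the separate, relaxed molecules of the two sides at ωB97M-V/def2-TZVP//B3LYP-D3(BJ)/def2-SVP in the gas phase for the trifluoromethoxy member, -35.6 kcal/mol, and that for the nitro member, -36.0 kcal/mol, are about the same.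

Does the barrier go along with the N6-C2 distance here?

In this pair the lower barrier in electronic energy above the separated molecules at ωB97M-V/def2-TZVP//B3LYP-D3(BJ)/def2-SVP in the gas phase goes with the shorter N6-C2 distance at the transition state.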